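Start with what is drawn. The first reactant, `O=[N+]([O-])c1ccc([C:8]#[N+:4][CH2-:5])cc1`, carries a nitrophenyl ring on C8, which is triply bonded to the positively charged N4, and N4 in turn bears the negatively charged methylene carbon C5. The second reactant, `FC(F)(F)[C:3]#[CH:7]`, is a terminal alkyne with the trifluoromethyl group on C3 and a lone hydrogen on C7. In the product `O=[N+]([O-])c1ccc([C:8]2=[N:4][CH2:5][C:3](C(F)(F)F)=[CH:7]2)cc1` the methylene carbon is attached to the carbon that bears the trifluoromethyl group, and the aryl-bearing carbon to the former alkyne terminus. The bonds C8-C7 and C5-C3 form. The reacting atoms make a ring of five atoms at the transition state.

How high is the climb? The forecaster reasoned that this kind of dipole is among the most reactive, and that the trifluoromethyl group would make the alkyne a good electronic match for it. It thought the nitro group would temper the nucleophilic character of the dipole slightly. The forecaster judged C7 to be the more electrophilic alkyne carbon, so that attack of C5 on C3 would go against the polarisation of the alkyne. It also expected the methylene end to come into close contact with the trifluoromethyl group. Both effects should push the barrier up somewhat from the best case for this pair, yet the forecaster expected it to stay low. For the reaction energy, the forecaster reasoned that two pi bonds would be traded for two sigma bonds and that the charge separation of the dipole would be cancelled. It expected a strong release of energy, tempered in the forecaster's view by the kind of ring that results.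

A word on conventions before any energy: the level is ωB97M-V/def2-TZVP//B3LYP-D3(BJ)/def2-SVP in the gas phase and the energies are given in electronic energy, unless something else is named; a barrier is counted from the complex of the two partners. The saddle point comes out with a 6.2 kcal/mol barrier in electronic energy above the complex of the two partners at ωB97M-V/def2-TZVP//B3LYP-D3(BJ)/def2-SVP in the gas phase. On the height of the climb, the blind forecast of 8.0 kcal/mol for the barrier in electronic energy above the complex of the two partners at ωB97M-V/def2-TZVP//B3LYP-D3(BJ)/def2-SVP in the gas phase was 1.8 kcal/mol too high, which counts as a hit.

The same saddle point can be quoted in other kinds of energy. With the vibrational ground level counted in, going from electronic energy to electronic energy with zero-point energy at B3LYP-D3(BJ)/def2-SVP in the gas phase moves the barrier, counted from the complex of the two partners, by 0.1 kcal/mol, which counts as about the same. One step further, going from electronic energy to enthalpy at B3LYP-D3(BJ)/def2-SVP in the gas phase moves the barrier, counted from the complex of the two partners, by 0.7 kcal/mol, which counts as about the same. The free energy is the next kind, and the calculation gives a 9.2 kcal/mol barrier in free energy (harmonic, 1 atm) above the complex of the two partners at ωB97M-V/def2-TZVP//B3LYP-D3(BJ)/def2-SVP in the gas phase. Treating the soft vibrations differently leads to a 7.9 kcal/mol barrier in free energy (low modes after Grimme, 1 atm) above the complex of the two partners at ωB97M-V/def2-TZVP//B3LYP-D3(BJ)/def2-SVP in the gas phase. The standard state of a free energy for dissolved species is a fixed reference concentration of each species, used in place of the reference pressure of a gas. Quoted that way, the harmonic value is a 9.2 kcal/mol barrier in free energy (harmonic, 1 M) above the complex of the two partners at ωB97M-V/def2-TZVP//B3LYP-D3(BJ)/def2-SVP in the gas phase.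

That leaves the energy of the product side. The blind forecast of -62.0 kcal/mol for the reaction energy in electronic energy between the minima at the two ends of the path at ωB97M-V/def2-TZVP//B3LYP-D3(BJ)/def2-SVP in the gas phase was 38.2 kcal/mol too high.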